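`CS(=O)(=O)[C:4]([CH:6]=[CH2:1])=[CH2:9].O=C[C:3](Cl)=[CH2:2]`

Six carbon atoms make up the ring in which the bonds change: C1, C6, C4 and C9 of the diene `CS(=O)(=O)[C:4]([CH:6]=[CH2:1])=[CH2:9]`, and C2 and C3 of the dienophile `O=C[C:3](Cl)=[CH2:2]`. In the diene, C1 and C9 are the two methylene ends, each held by a double bond to an inner carbon, C6 and C4 respectively. The methylsulfonyl group stands on C4, and C6 carries one hydrogen. The dienophile has a single carbon-carbon double bond, between the methylene carbon C2 and the carbon C3. Two substituents stand on C3: a chlorine atom and a formyl group. At the reacting atoms, two new bonds close the ring: C1-C2 forms between one diene end and the methylene carbon of the dienophile, and C9-C3 forms between the other diene end and the carbon that bears chlorine and formyl. Within the diene, C1-C6 and C4-C9 each drop to a single bond, and C6-C4 rises to a double bond. In the dienophile, C2-C3 drops to a single bond. The transition state is endo, with the diene s-cis. The product, `CS(=O)(=O)[C:4]1=[CH:6][CH2:1][CH2:2][C@@:3](Cl)(C=O)[CH2:9]1`, is a cyclohexene that holds every atom of the two reactants. Its ring double bond joins C4 and C6, and the methylsulfonyl group remains on C4, a carbon of that double bond. C3 is now a quaternary ring carbon and a stereocentre, bearing the chlorine atom and the formyl group. The ring methylene C9 links C3 to C4, which places one ring atom between the carbon with the methylsulfonyl group and the carbon with the chlorine atom. On the other side of the ring, the methylenes C1 and C2 link C6 to C3.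

A card of this reaction's class is counted over 43 reactions that we have computed ourselves, each with a path that joins its two ends; each is, as drawn, a Diels-Alder reaction; all of them are computed here along the path that puts the dienophile's carbonyl, cyano or nitro group endo (under the diene, towards its two inner carbons) and places the carbon that bears it 1,3 to the diene's substituted carbon on the new ring, and pair a 2-substituted open-chain diene with a 1,1-disubstituted alkene. A barrier counts from the separated molecules; all energies are electronic, at ωB97M-V/def2-TZVP//B3LYP-D3(BJ)/def2-SVP in the gas phase. Eight of ten barriers of the card lie between 14.4 kcal/mol and 19.2 kcal/mol; the median is 16.9 kcal/mol. With each member left out in turn, the median of the others misses its barrier by 1.6 kcal/mol on the mean and comes within two kcal/mol for 63% of them. Left out in its turn, this reaction is given 17.0 kcal/mol. Its calculated barrier is 13.0 kcal/mol. Among the card's barriers this one lies under the lower end of the span that holds eight of ten. The estimate is 4.0 kcal/mol too high; this miss is larger than the card's mean error, 1.6 kcal/mol. At the saddle point, C1-C2: between 1.98 Å and 2.11 Å in eight of ten of the card's reactions, 2.04 Å by the card's estimate, 2.02 Å in the calculation; C9-C3: between 2.44 Å and 2.68 Å in eight of ten of the card's reactions, 2.54 Å by the card's estimate, 2.66 Å in the calculation. By how far its bonds have changed, this is an early transition state.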